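The question is how high the barrier of the step `[C-:7]#[O+:3].C[C:5](=[O:1])[O:2][C:4](=O)O>>C[C:5]([O:1][C:7](=[O:3])[C:4](=O)O)=[O:2]` lies and what its transition state looks like.

The forecaster could see the structures, the bonds that change, the level of theory and the medium; it could see no number of the calculation. Of the two reacting molecules, partner A is `[C-:7]#[O+:3]`, which bears O3 and C7, and partner B is `C[C:5](=[O:1])[O:2][C:4](=O)O`, which bears O1, O2, C4 and C5. Partner B carries an acetyl group whose carbon C5 bears the carbonyl oxygen O1 and the bridging oxygen O2. O2 links C5 to C4, a carbon that also bears a carbonyl oxygen and a hydroxyl group. Partner A has C7 at one end and O3 at the other. In the step, C7-C4 forms, C7-O1 forms and C4-O2 breaks, so two bonds form and one breaks. C5-O2 rises to a double bond and C5-O1 drops to a single bond, so the carbonyl oxygen of the acetyl unit is O2 in the product; C7-O3 drops from a triple to a double bond. Five of the six labelled atoms, C7, C4, O2, C5 and O1, form the ring of the transition state, and O3 stands outside it.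

The forecaster reasoned that partner A was a weak nucleophile with a very strong triple bond. It argued that no catalyst or polar medium would help. The forecaster thought that the carbon-oxygen bond would have to be partly broken before the new carbon-carbon bond gave much stabilisation. It also thought that the five-membered arrangement would be awkward for the linear unit of partner A. The forecaster inferred its barrier from these points.

For the geometry, the forecaster argued that C4 would be the most electrophilic carbon because it carried two oxygens besides the leaving bridge, a premise that is probably mistaken, since the hydroxyl oxygen donates into that carbonyl and the acetyl carbon C5 is usually the more electrophilic in such a mixed anhydride. From that premise it reasoned that C7 would attack C4 first as a nucleophile. C7-C4 should then be the shorter of the two forming bonds, and C7-O1 should trail it a little.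

The forecaster reasoned that the step would trade a carbon-oxygen single bond and part of the triple bond for a carbon-carbon bond and a new carbon-oxygen single bond, leaving a carbonyl. It judged that this trade would make the step mildly exothermic. It expected a transition state in the middle, with both forming bonds partly made and the breaking bond markedly stretched.

The energies come next. The level is ωB97M-V/def2-TZVP//B3LYP-D3(BJ)/def2-SVP in the gas phase and the energies are given in electronic energy, unless something else is named; a barrier is counted from the separated molecules. Deforming each molecule to its saddle-point shape has its price, and the electronic distortion energy of partner B at B3LYP-D3(BJ)/def2-SVP in the gas phase, 32.8 kcal/mol, is larger than that of partner A, 0.2 kcal/mol. The calculation sets beside this an electronic interaction energy of 0.7 kcal/mol between the two distorted partners at the transition state at B3LYP-D3(BJ)/def2-SVP in the gas phase. For the height of the saddle point, on the geometries optimised at B3LYP-D3(BJ)/def2-SVP, the saddle point's and those of the minima on both sides, the barrier in electronic energy above the separated molecules in the gas phase comes to 33.7 kcal/mol at B3LYP-D3(BJ)/def2-SVP, 42.1 kcal/mol at M06-2X/def2-TZVP and 40.4 kcal/mol at ωB97M-V/def2-TZVP. The blind forecast of 52.0 kcal/mol for the barrier in electronic energy above the separated molecules at ωB97M-V/def2-TZVP//B3LYP-D3(BJ)/def2-SVP in the gas phase came out 11.6 kcal/mol too high.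

The carbon-carbon contact is the next question. The optimised saddle point has C7-C4 measuring 1.73 Å at the transition state, against C7-C4 measuring 1.55 Å at the product end of the path. The blind forecast of 1.98 Å for C7-C4 at the transition state came out 0.25 Å too long. Turning to the carbon-oxygen contact, the same structure has C7-O1 measuring 1.96 Å, against C7-O1 measuring 1.34 Å at the product end of the path. The blind forecast of 2.10 Å for C7-O1 at the transition state came out 0.14 Å too long, which counts as a hit. The breaking bond starts from C4-O2 measuring 1.39 Å at the reactant end of the path and stands at C4-O2 measuring 1.62 Å at the transition state.

Lengths alone leave open how far each bond has come, and here the charges are IAO charges and the bond orders are of Wiberg's kind, in the IAO basis, at B3LYP-D3(BJ)/def2-SVP. The saddle point shows C7-C4 with a bond order of 0.62 at the transition state, C7-O1 with a bond order of 0.32 and C4-O2 with a bond order of 0.58. Around them stand C5-O2 with a bond order of 1.27, C5-O1 with a bond order of 1.55 and C7-O3 with a bond order of 2.29.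

Charge is the next matter. Partner A has given up 0.18 e of charge at the transition state, and partner B has taken up 0.18 e of charge at the transition state. The atom C7 carries a charge of 0.16 e on C7 at the reactant end of the path and then a charge of 0.36 e on C7 at the transition state. The atom C4 carries a charge of 0.67 e on C4 at the reactant end of the path and then a charge of 0.59 e on C4 at the transition state.

What remains is the course of the step. The path has a single stage. As for the sequence, along the path C7-C4 changes before C7-O1, and along the path C7-C4 changes before C4-O2. In terms of progress, C7-C4 has covered 71% of the way to its product bond order at the transition state, and C7-O1 has covered 29% of the way to its product bond order. C4-O2 has covered 38% of the way to its product bond order. The three forming and breaking bonds have made 46% of their change in bond order on average. The blind forecast that the transition state would be central holds: this is a central transition state.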